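`Cl[C:9]([CH:8]=[C:10]=[O:1])=[O:7].C[C:4](CC(F)F)=[O:2]>>C[C@:4]1(CC(F)F)[O:7][C:9](Cl)=[CH:8][C:10](=[O:1])[O:2]1`

`Cl[C:9]([CH:8]=[C:10]=[O:1])=[O:7].C[C:4](CC(F)(F)F)=[O:2]>>C[C@@:4]1(CC(F)(F)F)[O:7][C:9](Cl)=[CH:8][C:10](=[O:1])[O:2]1`

Taken from left to right as drawn, the one reaction is a [4+2] cycloaddition of an alpha-oxoketene with a carbonyl compound to a 1,3-dioxin-4-one and so is the other.

One atom tells the two structures apart: a hydrogen on the end carbon of the ketone's side chain in the difluoromethyl member is a fluorine in the trifluoromethyl member. On the left-hand side of each reaction stand two molecules. One is the same in both members: an alpha-oxoketene, in which C8 carries a hydrogen and links the ketene carbon C10, doubly bonded to O1, to the acid chloride carbon C9, doubly bonded to O7 and bearing chlorine. The other is a ketone, whose carbonyl carbon C4, doubly bonded to O2, bears a methyl group and a methylene group. On the right-hand side of each reaction stands one molecule with a six-membered ring. O7-C4 forms, and C10-O2 forms. No connection between two atoms is gone entirely. C4-O2 drops to a single bond, O7-C9 drops to a single bond, C8-C10 drops to a single bond, and C9-C8 rises to a double bond. The changed group, difluoromethyl in one member and trifluoromethyl in the other, stands on that methylene group. On each side it is further off from the atoms whose bonds change: one carbon lies between it and C4, which on the right-hand side is a ring atom.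

The reaction energies compared are electronic ones, from the single level B3LYP-D3(BJ)/def2-SVP; lower means further towards the negative; at 1.0 kcal/mol or less apart, two reaction energies are too close to call; one definition serves both members: right-hand side less left-hand side, taken between the separate, relaxed molecules of the two sides; structures are not part of the comparison: reactants and products are the gas-phase ones in both media.

In the gas phase the reaction energy of the difluoromethyl member is -19.4 kcal/mol and that of the trifluoromethyl member -18.1 kcal/mol; the two differ by 1.3 kcal/mol, with the difluoromethyl member the lower.

In a conductor-like polarizable continuum model of acetonitrile the difluoromethyl member shows a reaction energy of -16.4 kcal/mol, the trifluoromethyl member one of -16.0 kcal/mol; the two differ by 0.4 kcal/mol: too close to call.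

Subtracting the difluoromethyl member's reaction energy from the trifluoromethyl member's gives the energy of a formal exchange: the trifluoromethyl member's reaction forwards, the difluoromethyl member's backwards.

Between the gas phase and the conductor-like model of acetonitrile the shifts in reaction energy are +3.0 kcal/mol for the difluoromethyl member, +2.1 kcal/mol for the trifluoromethyl member; with its sign, the difference is +1.3 kcal/mol before and +0.4 kcal/mol after the change, 0.9 kcal/mol apart.

In this class, where 824 pairs of 468 reactions are counted, this change of medium shifts a reaction energy by 1.7 kcal/mol and the difference within a pair by 0.5 kcal/mol, median sizes; in eight pairs out of ten the difference changes by at most 1.1 kcal/mol; for the 551 pairs that can be ranked in the gas phase, the ranking in the conductor-like model of acetonitrile is the same in 502, reversed in 1 and too close to call in 48; that count includes this pair.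

If a further pair from the class is to be judged, no correction is applied: the difference in the gas phase is taken over in the conductor-like model of acetonitrile, and eight times out of ten that misses by 1.1 kcal/mol or less; the ranking is kept in 502 of 551 ranked pairs; for a single reaction energy the median shift is 1.7 kcal/mol, two times the difference's 0.5 kcal/mol or more; what is measured is the change of medium, not the error of the continuum model.

Carried over unchanged, this pair's difference would be off by 0.9 kcal/mol, within the 1.1 kcal/mol allowed; in the gas phase the lower reaction energy belongs to the difluoromethyl member; in the conductor-like model of acetonitrile the call is too close.

How often such an estimate holds was counted on some computed cases of the class; for further cases it may hold less often.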